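Let us start with what the drawings tell us. The diene `CC[C:6]1=[CH:5][CH:8]=[CH:4]C1` is a five-membered carbocycle with one saturated methylene in it, and its conjugated run of carbons goes C6, C5, C8, C4. C6 carries an ethyl group; C4 carries only a hydrogen. The partner `O=C[C:2](F)=[CH2:9]` has a terminal methylene, C9, doubly bonded to C2, and C2 bears both a fluorine and the aldehyde group. So each molecule has one substituted end and one plain end.

In the product `CC[C@@:6]12C[C@@H:4]([CH:8]=[CH:5]1)[CH2:9][C@@:2]2(F)C=O` we see how the ends are joined. C6-C2 forms and C4-C9 forms, which puts the ethyl-bearing carbon next to the carbon with fluorine and aldehyde. C6-C5 drops to a single bond, C8-C4 drops to a single bond, and C2-C9 drops to a single bond, while C5-C8 rises to a double bond. At the saddle point the reacting atoms form a ring of six atoms, and the arrangement located is the endo one with the aldehyde carbonyl s-cis to the C2-C9 double bond.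

Now we need an energy, and with it a convention. We write it once in the corner of the board: what follows is electronic energy at B3LYP-D3(BJ)/def2-SVP in the gas phase wherever nothing else is named, with each barrier counted from the separated molecules. The saddle point and the minima on both sides were optimised at that level, and every other level is a single point on those structures.

How high is the barrier at the geometry's own level? How far does the number differ once we change the level? For the first question the computed answer is a barrier in electronic energy above the separated molecules at B3LYP-D3(BJ)/def2-SVP in the gas phase that comes to 3.8 kcal/mol. The product side lies at a -28.4 kcal/mol reaction energy in electronic energy between the separate, relaxed molecules of the two sides at B3LYP-D3(BJ)/def2-SVP in the gas phase.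

Next we take the level closest in name. Here we find a barrier in electronic energy above the separated molecules at B3LYP/def2-SVP//B3LYP-D3(BJ)/def2-SVP in the gas phase that comes to 13.7 kcal/mol. As for the shift, set against B3LYP-D3(BJ)/def2-SVP, B3LYP/def2-SVP//B3LYP-D3(BJ)/def2-SVP raises the barrier, counted from the separated molecules, by 9.9 kcal/mol, both in electronic energy in the gas phase. For the reaction as a whole this level has a -18.6 kcal/mol reaction energy in electronic energy between the separate, relaxed molecules of the two sides at B3LYP/def2-SVP//B3LYP-D3(BJ)/def2-SVP in the gas phase.

Then we turn to the remaining level, which differs in name on both sides of the slash. The single points yield a barrier in electronic energy above the separated molecules at M06-2X/6-311+G(d,p)//B3LYP-D3(BJ)/def2-SVP in the gas phase that comes to 8.3 kcal/mol. Alongside it stands a -31.8 kcal/mol reaction energy in electronic energy between the separate, relaxed molecules of the two sides at M06-2X/6-311+G(d,p)//B3LYP-D3(BJ)/def2-SVP in the gas phase. For the barrier, set against B3LYP-D3(BJ)/def2-SVP, M06-2X/6-311+G(d,p)//B3LYP-D3(BJ)/def2-SVP raises the barrier, counted from the separated molecules, by 4.4 kcal/mol, both in electronic energy in the gas phase.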